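How high is the barrier for this ring closure, and how much does that number depend on the level of theory?

Let us begin with the structures, before any energy. The reaction as drawn is `F[C:1](=[CH2:2])/[CH:9]=[CH:7]/CCC/[CH:3]=[CH:5]/F>>F[C:1]1=[CH:9][C@@H:7]2CCC[C@@H:3]2[C@@H:5](F)[CH2:2]1`. On the left, C1 carries a fluorine and stands between the methylene end C2 and C9, and C9 is double-bonded to C7. Another double bond joins C3 and C5, and C5 carries the second fluorine. Three methylene groups link C7 to C3, so both reacting parts belong to one chain. Two bonds form, C2-C5 and C7-C3. C1-C9 rises to a double bond, while C2-C1, C9-C7 and C5-C3 each drop to a single bond. The product as drawn has a six-membered ring fused to a five-membered ring, and the two rings share C7 and C3.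

The step drawn here, read from left to right, is an intramolecular Diels-Alder reaction.

The ring fusion at the saddle point is cis. That saddle point and the minima on both sides were optimised at B3LYP-D3(BJ)/def2-SVP in the gas phase. The other two levels, M06-2X/6-31G(d) and PBE0-D3(BJ)/def2-TZVP, are single points on those structures. Two questions are open. How high is the barrier at each of the three levels? And how far does each single-point barrier lie from the value at the geometry's own level?

What follows is electronic energy at B3LYP-D3(BJ)/def2-SVP in the gas phase, with each barrier counted from the reactant at its lowest located minimum, wherever nothing else is named. Take the geometry's own level as the starting point. On the way to the product, the reactant has to pass a 25.9 kcal/mol barrier in electronic energy above the reactant at its lowest located minimum at B3LYP-D3(BJ)/def2-SVP in the gas phase. Now keep those structures and evaluate them again. The first single point yields a 28.2 kcal/mol barrier in electronic energy above the reactant at its lowest located minimum at M06-2X/6-31G(d)//B3LYP-D3(BJ)/def2-SVP in the gas phase. The second single point yields a 26.0 kcal/mol barrier in electronic energy above the reactant at its lowest located minimum at PBE0-D3(BJ)/def2-TZVP//B3LYP-D3(BJ)/def2-SVP in the gas phase.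

Now the product end of the path, with the three levels in the same order. The step from reactant to product comes out with a reaction energy of -37.1 kcal/mol in electronic energy between the reactant and the product, each at its lowest located minimum at B3LYP-D3(BJ)/def2-SVP in the gas phase. For the first single point, the step has a reaction energy of -42.7 kcal/mol in electronic energy between the reactant and the product, each at its lowest located minimum at M06-2X/6-31G(d)//B3LYP-D3(BJ)/def2-SVP in the gas phase. The second single point brings a reaction energy of -42.6 kcal/mol in electronic energy between the reactant and the product, each at its lowest located minimum at PBE0-D3(BJ)/def2-TZVP//B3LYP-D3(BJ)/def2-SVP in the gas phase.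

That leaves the second question, on the barriers, again in the same order of levels. With B3LYP-D3(BJ)/def2-SVP as the reference, M06-2X/6-31G(d)//B3LYP-D3(BJ)/def2-SVP gives a barrier, counted from the reactant at its lowest located minimum, that is 2.3 kcal/mol higher, in electronic energy in the gas phase. With B3LYP-D3(BJ)/def2-SVP as the reference, PBE0-D3(BJ)/def2-TZVP//B3LYP-D3(BJ)/def2-SVP moves the barrier, counted from the reactant at its lowest located minimum, by no more than 0.1 kcal/mol, in electronic energy in the gas phase: the two values count as about the same.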